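Among the reacting atoms of `c1cncc([C:9]([CH2:2][CH2:1][CH:3]=[CH2:7])=[CH2:5])c1`, one carries a group that is neither hydrogen nor part of the reacting chain: C9 bears a pyridine ring. The pyridine ring has six ring atoms, five carbons and one nitrogen. It is attached through a ring carbon one atom removed from the ring nitrogen, so the nitrogen stands three bonds from C9. C9 itself carries no hydrogen: its neighbours are C5, C2 and that ring carbon. C5 is a terminal methylene carbon, joined to C9 by a double bond. C2 and C1 are methylene carbons joined by a single bond, and they link C9 to C3. C3 bears one hydrogen and is joined by a double bond to C7, a second terminal methylene carbon. The chain therefore reads C5, C9, C2, C1, C3, C7, with a double bond at each end and two methylene carbons between them. The reaction as drawn is `c1cncc([C:9]([CH2:2][CH2:1][CH:3]=[CH2:7])=[CH2:5])c1>>c1cncc([C:9](=[CH2:2])[CH2:5][CH2:7][CH:3]=[CH2:1])c1`. As drawn, from left to right, this step is a Cope rearrangement. The product, `C=CCCC(=C)c1cccnc1`, has the same plain structure as the reactant, `C=CCCC(=C)c1cccnc1`: the two are one compound, and the labels alone tell them apart. In the product the pyridine ring still sits on C9, but C2 is now the terminal methylene carbon on C9, and C5 is a methylene carbon of the chain. C5 and C7 form the new link, and C1 is the terminal methylene carbon on C3. C7-C5 forms between the two carbons that are terminal in the reactant. C1-C2 breaks between the two carbons of the old link. In the same step C3-C1 rises to a double bond and C2-C9 rises to a double bond, while C7-C3 drops to a single bond and C9-C5 drops to a single bond. No hydrogen moves: C1, C2, C5 and C7 keep two hydrogens each, C3 keeps one, and C9 has none. The reacting atoms fall into two three-carbon units, C5, C9, C2 and C7, C3, C1. The pyridine ring sits on the middle atom of the first unit, and the middle atom of the second bears hydrogen. At the saddle point the six reacting atoms form a ring with the shape of a chair. How far a bond has come means the share that it has made of its change in Wiberg bond order between the path's two ends; energies are electronic, at B3LYP-D3(BJ)/def2-SVP, in the gas phase, counted from the minimum at the reactant end of the path. 30.0 kcal/mol is the barrier, 0.0 kcal/mol the reaction energy. The saddle point in numbers: C7-C5 1.79 Å (bond order 0.68) and C1-C2 1.80 Å (bond order 0.67). 51%: so far, on the mean, the two forming and breaking bonds have come at the saddle point; over 509 steps of the class, computed alike, the median is 49%, and the middle eight tenths run from 47% to 53%: this step lies inside that span. Cut in two at their median reaction energy, -2.0 kcal/mol, these steps part so: the half with the lower reaction energies has its saddle points at a median of 48%, the other half at 50%: in this class the bonds have come less far at the saddle points of the steps with the lower reaction energies; this step is of the half with the higher reaction energies. Three classes computed alike, in the order of their median reaction energies, each with that median and with the median of how far the bonds have come at its saddle points: a loss of carbon dioxide from a dioxazolone to an isocyanate (the Lossen type), 65 steps: -46.0 kcal/mol, 45%; a [3,3]-sigmatropic rearrangement of an allylic cyanate or thiocyanate to an isocyanate or isothiocyanate, 162 steps: -29.8 kcal/mol, 38%; this step's class, 509 steps: -2.0 kcal/mol, 49%. A next step of this step's class has 4 points to allow for around the class's median: eight of ten or more of its steps keep within that; less far the lower that next step's reaction energy.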